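`C[S:5]C.COC(=O)[CH2:3][Br:6]`

S5 in `C[S:5]C` carries two methyl groups and no formal charge. C3 in `COC(=O)[CH2:3][Br:6]` is a methylene carbon with Br6 on one side and the ester group on the other. The reaction as drawn is `C[S:5]C.COC(=O)[CH2:3][Br:6]>>COC(=O)[CH2:3][S+:5](C)C.[Br-:6]`. S5-C3 forms and C3-Br6 breaks, and two neutral molecules become a sulfonium cation and a bromide anion. As drawn, from left to right, this step is a bimolecular alkylation of a sulfide by an alkyl halide to a sulfonium salt.

The forecaster expected the ester group on C3 to ease attack by S5. It reasoned that bromide should leave readily. The forecaster judged the neutral sulfide a moderate nucleophile. The forecaster argued that going from neutral molecules to ions should always cost energy for charge separation. It expected the ester group to pull the barrier down and that cost to hold it up. The forecaster expected the step to run downhill in a polar continuum and to stay reversible in character. The forecaster pictured bromide well solvated and, mistakenly, the charge of the cation spread over three carbons, when in a sulfonium ion it is centred on the sulfur.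

Now for the height of the climb. For the numbers that follow, what follows is electronic energy at ωB97M-V/def2-TZVP on geometries from B3LYP-D3(BJ)/ma-def2-SVP (with p functions on hydrogen) in a conductor-like polarizable continuum model of acetonitrile wherever nothing else is named, with each barrier counted from the separated molecules; the geometries were optimised in that medium too. The calculation finds a barrier in electronic energy above the separated molecules at ωB97M-V/def2-TZVP//B3LYP-D3(BJ)/ma-def2-SVP (with p functions on hydrogen) in a conductor-like polarizable continuum model of acetonitrile that comes to 15.0 kcal/mol. The blind forecast of 17.0 kcal/mol for the barrier in electronic energy above the separated molecules at ωB97M-V/def2-TZVP//B3LYP-D3(BJ)/ma-def2-SVP (with p functions on hydrogen) in a conductor-like polarizable continuum model of acetonitrile was 2.0 kcal/mol too high, which counts as a hit.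

That bare figure is where a synthetic chemist starts, and the corrections come one at a time. Zero-point energy is the next term: going from electronic energy to electronic energy with zero-point energy at B3LYP-D3(BJ)/ma-def2-SVP (with p functions on hydrogen) in a conductor-like polarizable continuum model of acetonitrile moves the barrier, counted from the separated molecules, by 0.7 kcal/mol, which counts as about the same. Enthalpy then comes in as a barrier in enthalpy above the separated molecules at ωB97M-V/def2-TZVP//B3LYP-D3(BJ)/ma-def2-SVP (with p functions on hydrogen) in a conductor-like polarizable continuum model of acetonitrile that comes to 15.7 kcal/mol.

Free energy is the figure a synthetic chemist reaches for, and the calculation offers a barrier in free energy (harmonic, 1 atm) above the separated molecules at ωB97M-V/def2-TZVP//B3LYP-D3(BJ)/ma-def2-SVP (with p functions on hydrogen) in a conductor-like polarizable continuum model of acetonitrile that comes to 26.8 kcal/mol. Put as a shift, going from electronic energy to free energy (harmonic, 1 atm) at B3LYP-D3(BJ)/ma-def2-SVP (with p functions on hydrogen) in a conductor-like polarizable continuum model of acetonitrile raises the barrier, counted from the separated molecules, by 11.8 kcal/mol.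

The treatment of low modes after Grimme gives each vibration an entropy between that of a harmonic oscillator and that of a free rotor, and the softer the vibration, the closer to the rotor, while zero-point energy and enthalpy stay harmonic. With that treatment the saddle point stands at a barrier in free energy (low modes after Grimme, 1 atm) above the separated molecules at ωB97M-V/def2-TZVP//B3LYP-D3(BJ)/ma-def2-SVP (with p functions on hydrogen) in a conductor-like polarizable continuum model of acetonitrile that comes to 27.5 kcal/mol.

The standard state is the remaining choice. For the harmonic case, going from electronic energy to free energy (harmonic, 1 M) at B3LYP-D3(BJ)/ma-def2-SVP (with p functions on hydrogen) in a conductor-like polarizable continuum model of acetonitrile raises the barrier, counted from the separated molecules, by 9.9 kcal/mol. With the low modes handled after Grimme, the same change of standard state gives a barrier in free energy (low modes after Grimme, 1 M) above the separated molecules at ωB97M-V/def2-TZVP//B3LYP-D3(BJ)/ma-def2-SVP (with p functions on hydrogen) in a conductor-like polarizable continuum model of acetonitrile that comes to 25.6 kcal/mol.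

Now for where the step leads. The path shows a -6.9 kcal/mol reaction energy in electronic energy between the minima at the two ends of the path at B3LYP-D3(BJ)/ma-def2-SVP (with p functions on hydrogen) in a conductor-like polarizable continuum model of acetonitrile. The same path has a -7.6 kcal/mol reaction energy in electronic energy between the minima at the two ends of the path at ωB97M-V/def2-TZVP//B3LYP-D3(BJ)/ma-def2-SVP (with p functions on hydrogen) in a conductor-like polarizable continuum model of acetonitrile. The two sides give a -7.7 kcal/mol reaction energy in electronic energy between the separate, relaxed molecules of the two sides at ωB97M-V/def2-TZVP//B3LYP-D3(BJ)/ma-def2-SVP (with p functions on hydrogen) in a conductor-like polarizable continuum model of acetonitrile. The blind forecast of -9.0 kcal/mol for the reaction energy in electronic energy between the separate, relaxed molecules of the two sides at ωB97M-V/def2-TZVP//B3LYP-D3(BJ)/ma-def2-SVP (with p functions on hydrogen) in a conductor-like polarizable continuum model of acetonitrile was 1.3 kcal/mol too low, which counts as a hit.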